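Question: for the reaction `C[CH-:3][NH+:5]=[CH2:1].N[CH:8]=O>>C[CH:3]([C:8](N)=O)[NH:5][CH3:1]`, follow the path from the reactant end to the product end and say where the transition state lies, what its barrier is, and how far the changing bonds have come there.

Answer. At the reactant end there are two separate molecules. The first is `C[CH-:3][NH+:5]=[CH2:1]`. In it the nitrogen N5 carries a formal positive charge and a hydrogen, and it is drawn with a double bond to the methylene carbon C1. On its other side N5 is joined to C3, which carries a formal negative charge, one hydrogen and a methyl group. The second molecule is `N[CH:8]=O`. Its carbon C8 holds an amino group, a doubly bonded oxygen and the hydrogen H8.

The product is `C[CH:3]([C:8](N)=O)[NH:5][CH3:1]`. Reading the two sides against each other gives the list of changes. C3-C8 forms, and this new bond attaches the amide carbon to the carbon that bore the negative charge. C1-H8 forms, and the methylene end becomes a methyl group on nitrogen. C8-H8 breaks. The formal charges on C3 and N5 are gone in the product. The reacting atoms C1, N5, C3, C8 and H8 close a ring of five atoms at the transition state.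

Three things are open. Does the path run in one stage or in several? Where in the stretch of bond change does the transition state lie, and how high is it? Which of the two new bonds has come further at that point?

Two conventions are needed for the walk along the path. For everything that concerns how far a bond has come, bond orders are Wiberg bond orders in the IAO basis. For the energies, what follows is electronic energy at B3LYP-D3(BJ)/def2-SVP in the gas phase wherever nothing else is named, with each barrier counted from the complex of the two partners.

The place to look near the reactant end is the pair of contacts that C8 and H8 make with the two ends of the other molecule, and the bond that still holds H8 to C8. The calculation gives that, 25% into the stretch of the path in which the bonds change, the electronic energy at B3LYP-D3(BJ)/def2-SVP in the gas phase stands at 13.0 kcal/mol above the complex of the two partners; C3-C8 is 2.37 Å long (bond order 0.13), C1-H8 is 1.89 Å long (0.10), C8-H8 is 1.14 Å long (0.81).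

Next comes the top of the profile. On the number of stages, the path has a single stage. On its location, the transition state lies at 52% of the stretch of the path in which the bonds change. The calculation adds that judged by how far the bond changes have come, the transition state is early. On the two new bonds, C3-C8 and C1-H8 are about equally far along at the transition state.

How high is that top? The calculation gives a barrier in electronic energy above the complex of the two partners at B3LYP-D3(BJ)/def2-SVP in the gas phase that comes to 19.7 kcal/mol. A second treatment on the same geometry gives a barrier in electronic energy above the complex of the two partners at ωB97M-V/def2-TZVP//B3LYP-D3(BJ)/def2-SVP in the gas phase that comes to 18.9 kcal/mol.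

Beyond the top, the thing to watch is where H8 now sits between C8 and C1, and what distance still separates C3 from C8. According to the calculation, 76% into the stretch of the path in which the bonds change, the electronic energy at B3LYP-D3(BJ)/def2-SVP in the gas phase stands at -5.0 kcal/mol above the complex of the two partners; C3-C8 is 2.00 Å long (bond order 0.67), C1-H8 is 1.12 Å long (0.87), C8-H8 is 1.90 Å long (0.08).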